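The question is how high the barrier of this step stands and how that figure changes with the way it is quoted. In `[CH:9]#[N+:7][S-:1].C[C:4](C)=[CH:3]CC#N>>C[C:4]1(C)[S:1][N:7]=[CH:9][C@H:3]1CC#N`, C4 carries two methyl groups, C3 carries one hydrogen and a cyanomethyl arm, and a double bond joins C3 to C4. In the other molecule, C9 is a terminal carbon with one hydrogen, N7 stands in the middle with a formal positive charge, and S1 is the other end with a formal negative charge. As drawn, from left to right, this step is a 1,3-dipolar cycloaddition of a nitrile sulfide to an alkene. Two bonds form, C9-C3 and S1-C4. C3-C4 drops to a single bond, and N7-C9 drops from a triple to a double bond. The product is a five-membered ring.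

The forecaster reasoned that a nitrile sulfide was a high-energy and weakly stabilised dipole. It expected an early transition state from that. The forecaster thought the trisubstitution of the alkene should raise the barrier slightly. For the reaction energy, the forecaster reasoned that the step would trade the pi bonds of an unstable dipole and an alkene for two new single bonds and a stable carbon-nitrogen double bond.

Unless something else is named, an energy here is an electronic energy at ωB97M-V/def2-TZVP on geometries from B3LYP-D3(BJ)/def2-SVP in the gas phase, and a barrier is counted from the separated molecules. The calculation finds a barrier in electronic energy above the separated molecules at ωB97M-V/def2-TZVP//B3LYP-D3(BJ)/def2-SVP in the gas phase that comes to 9.8 kcal/mol. The blind forecast of 13.0 kcal/mol for the barrier in electronic energy above the separated molecules at ωB97M-V/def2-TZVP//B3LYP-D3(BJ)/def2-SVP in the gas phase came out 3.2 kcal/mol too high.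

The next question is what other kinds of energy make of the same saddle point. Zero-point energy is the vibrational energy that a molecule keeps even at absolute zero. With that term included, the step has a barrier in electronic energy with zero-point energy above the separated molecules at ωB97M-V/def2-TZVP//B3LYP-D3(BJ)/def2-SVP in the gas phase that comes to 11.0 kcal/mol. Enthalpy gives a barrier in enthalpy above the separated molecules at ωB97M-V/def2-TZVP//B3LYP-D3(BJ)/def2-SVP in the gas phase that comes to 10.2 kcal/mol. The harmonic treatment brings a barrier in free energy (harmonic, 1 atm) above the separated molecules at ωB97M-V/def2-TZVP//B3LYP-D3(BJ)/def2-SVP in the gas phase that comes to 22.7 kcal/mol. Treating the low modes separately brings a barrier in free energy (low modes after Grimme, 1 atm) above the separated molecules at ωB97M-V/def2-TZVP//B3LYP-D3(BJ)/def2-SVP in the gas phase that comes to 22.7 kcal/mol. The change of standard state leads to a barrier in free energy (harmonic, 1 M) above the separated molecules at ωB97M-V/def2-TZVP//B3LYP-D3(BJ)/def2-SVP in the gas phase that comes to 20.8 kcal/mol. With the low modes treated separately, the step has a barrier in free energy (low modes after Grimme, 1 M) above the separated molecules at ωB97M-V/def2-TZVP//B3LYP-D3(BJ)/def2-SVP in the gas phase that comes to 20.8 kcal/mol.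

The level of theory is the next thing to vary. Keeping the structures of the saddle point and of the minima on both sides as B3LYP-D3(BJ)/def2-SVP gave them, the barrier in electronic energy above the separated molecules in the gas phase is 4.8 kcal/mol at B3LYP-D3(BJ)/def2-SVP, 9.0 kcal/mol at M06-2X/6-311+G(d,p), 4.2 kcal/mol at PBE0-D3(BJ)/def2-SVP, 6.5 kcal/mol at PBE0-D3(BJ)/def2-TZVP and 9.8 kcal/mol at ωB97M-V/def2-TZVP. Each of these can also be read as a shift from the level of the geometry. Going from B3LYP-D3(BJ)/def2-SVP to M06-2X/6-311+G(d,p)//B3LYP-D3(BJ)/def2-SVP, in electronic energy in the gas phase, raises the barrier, counted from the separated molecules, by 4.2 kcal/mol. Going from B3LYP-D3(BJ)/def2-SVP to PBE0-D3(BJ)/def2-SVP//B3LYP-D3(BJ)/def2-SVP, in electronic energy in the gas phase, moves the barrier, counted from the separated molecules, by 0.6 kcal/mol, which counts as about the same. Going from B3LYP-D3(BJ)/def2-SVP to PBE0-D3(BJ)/def2-TZVP//B3LYP-D3(BJ)/def2-SVP, in electronic energy in the gas phase, raises the barrier, counted from the separated molecules, by 1.7 kcal/mol.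

Solvent comes last. Going from the gas phase to a conductor-like polarizable continuum model of toluene at B3LYP-D3(BJ)/def2-SVP, in electronic energy, raises the barrier, counted from the separated molecules, by 2.0 kcal/mol. Going from the gas phase to the SMD (solvation model based on density) continuum model of toluene at B3LYP-D3(BJ)/def2-SVP, in electronic energy, raises the barrier, counted from the separated molecules, by 2.6 kcal/mol. Going from the gas phase to a conductor-like polarizable continuum model of acetonitrile at B3LYP-D3(BJ)/def2-SVP, in electronic energy, raises the barrier, counted from the separated molecules, by 3.8 kcal/mol. Going from the gas phase to the SMD (solvation model based on density) continuum model of acetonitrile at B3LYP-D3(BJ)/def2-SVP, in electronic energy, raises the barrier, counted from the separated molecules, by 3.9 kcal/mol.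

Where the step leads is the final question. The step has a -33.0 kcal/mol reaction energy in electronic energy between the minima at the two ends of the path at B3LYP-D3(BJ)/def2-SVP in the gas phase. It also has a -42.4 kcal/mol reaction energy in electronic energy between the minima at the two ends of the path at ωB97M-V/def2-TZVP//B3LYP-D3(BJ)/def2-SVP in the gas phase. The calculation adds a -51.8 kcal/mol reaction energy in electronic energy between the separate, relaxed molecules of the two sides at ωB97M-V/def2-TZVP//B3LYP-D3(BJ)/def2-SVP in the gas phase. The blind forecast of -44.0 kcal/mol for the reaction energy in electronic energy between the separate, relaxed molecules of the two sides at ωB97M-V/def2-TZVP//B3LYP-D3(BJ)/def2-SVP in the gas phase came out 7.8 kcal/mol too high.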